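Here is what we have on the board: `N#CC[C:2](/[CH:1]=[CH:9]/COC[CH:6]=[CH2:4])=[CH2:3]>>N#CC[C:2]1=[CH:1][C@@H:9]2COC[C@@H:6]2[CH2:4][CH2:3]1`. C2 carries the cyanomethyl group beside its methylene end C3, and C1 and C9 each hold one hydrogen. C4 is a bare methylene end, and C6 next to it holds the chain back to C9: a methylene, the ether oxygen, a second methylene. Reading across the arrow, C9-C6 forms, C3-C4 forms, C1-C2 rises to a double bond, and C9-C1, C2-C3 and C6-C4 each drop to a single bond. The product is a five-membered ring holding the ether oxygen, fused to a six-membered ring with one double bond. The step drawn here, read from left to right, is an intramolecular Diels-Alder reaction.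

The forecaster judged neither partner to be activated. It reasoned that the cyanomethyl group offered only a mild pull across a saturated carbon. It expected the short tether to hold the two pi systems close. The forecaster reasoned that the usual pericyclic geometry would govern the barrier. The forecaster argued that two pi bonds would be traded for two sigma bonds, and it expected an exothermic step.

Now we want numbers. What follows is electronic energy at ωB97M-V/def2-TZVP on geometries from B3LYP-D3(BJ)/def2-SVP in the gas phase, with each barrier counted from the reactant at its lowest located minimum, wherever nothing else is named. The saddle point we find has a cis ring fusion. The climb to it comes to a 25.8 kcal/mol barrier at ωB97M-V/def2-TZVP//B3LYP-D3(BJ)/def2-SVP in the gas phase, in electronic energy, above the reactant at its lowest located minimum. As for the height of that climb, the blind forecast of 26.0 kcal/mol for the barrier in electronic energy above the reactant at its lowest located minimum at ωB97M-V/def2-TZVP//B3LYP-D3(BJ)/def2-SVP in the gas phase was 0.2 kcal/mol too high, which counts as a hit.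

Let us walk through the kinds of energy. With the zero-point term we arrive at a 26.4 kcal/mol barrier at ωB97M-V/def2-TZVP//B3LYP-D3(BJ)/def2-SVP in the gas phase, in electronic energy with zero-point energy, above the reactant at its lowest located minimum. Enthalpy comes next, with a 25.1 kcal/mol barrier at ωB97M-V/def2-TZVP//B3LYP-D3(BJ)/def2-SVP in the gas phase, in enthalpy, above the reactant at its lowest located minimum. The free energy of activation is the free energy of the saddle point minus that of the reactant, at a stated temperature and standard state. The harmonic treatment gives a 29.1 kcal/mol barrier at ωB97M-V/def2-TZVP//B3LYP-D3(BJ)/def2-SVP in the gas phase, in free energy (harmonic, 1 atm), above the reactant at its lowest located minimum. Under the molar standard state we write a 29.1 kcal/mol barrier at ωB97M-V/def2-TZVP//B3LYP-D3(BJ)/def2-SVP in the gas phase, in free energy (harmonic, 1 M), above the reactant at its lowest located minimum. With the low modes handled after Grimme we have a 28.3 kcal/mol barrier at ωB97M-V/def2-TZVP//B3LYP-D3(BJ)/def2-SVP in the gas phase, in free energy (low modes after Grimme, 1 atm), above the reactant at its lowest located minimum. Under the molar standard state that becomes a 28.3 kcal/mol barrier at ωB97M-V/def2-TZVP//B3LYP-D3(BJ)/def2-SVP in the gas phase, in free energy (low modes after Grimme, 1 M), above the reactant at its lowest located minimum.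

Next we keep the geometries and change the functional. One set of structures, the saddle point and the minima on both sides as optimised at B3LYP-D3(BJ)/def2-SVP, gives a barrier in electronic energy above the reactant at its lowest located minimum in the gas phase of 20.5 kcal/mol at B3LYP-D3(BJ)/def2-SVP, 24.4 kcal/mol at M06-2X/6-311+G(d,p), 25.5 kcal/mol at M06-2X/def2-TZVP, 25.8 kcal/mol at ωB97X-D/6-311+G(d,p) and 25.8 kcal/mol at ωB97M-V/def2-TZVP. We take the steps one at a time. From B3LYP-D3(BJ)/def2-SVP to M06-2X/6-311+G(d,p)//B3LYP-D3(BJ)/def2-SVP the barrier, counted from the reactant at its lowest located minimum, rises by 3.9 kcal/mol; both barriers are in electronic energy in the gas phase. From B3LYP-D3(BJ)/def2-SVP to M06-2X/def2-TZVP//B3LYP-D3(BJ)/def2-SVP the barrier, counted from the reactant at its lowest located minimum, rises by 5.0 kcal/mol; both barriers are in electronic energy in the gas phase. From B3LYP-D3(BJ)/def2-SVP to ωB97X-D/6-311+G(d,p)//B3LYP-D3(BJ)/def2-SVP the barrier, counted from the reactant at its lowest located minimum, rises by 5.3 kcal/mol; both barriers are in electronic energy in the gas phase.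

Where does the step lead? The path ends at a reaction energy of -44.1 kcal/mol at ωB97M-V/def2-TZVP//B3LYP-D3(BJ)/def2-SVP in the gas phase, in electronic energy, between the minima at the two ends of the path. We also have a reaction energy of -41.1 kcal/mol at B3LYP-D3(BJ)/def2-SVP in the gas phase, in electronic energy, between the minima at the two ends of the path. The two species give a reaction energy of -40.9 kcal/mol at ωB97M-V/def2-TZVP//B3LYP-D3(BJ)/def2-SVP in the gas phase, in electronic energy, between the reactant and the product, each at its lowest located minimum. The blind forecast of -38.0 kcal/mol for the reaction energy in electronic energy between the reactant and the product, each at its lowest located minimum at ωB97M-V/def2-TZVP//B3LYP-D3(BJ)/def2-SVP in the gas phase was 2.9 kcal/mol too high.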